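What bond lengths and what energy cost belong to the transition state of this step: `c1cc(c([c:5]([O-:9])c1C(/C=C/c1cc(c(OC)cc1)OC)=O)C)C.C[CH2:1][Br:8]>>[c:5]1([O:9][CH2:1]C)c(ccc(C)c1C)C(=O)/C=C/c1cc(c(cc1)OC)OC.[Br-:8]`?

In kind, the step is a substitution of halide by an aryloxide.

The drawn structures fix the bonds at stake. On the left, the substrate carries its formal negative charge on O9, and O9 is bonded to the ring carbon C5. The bromoethane offers C1, a methylene carbon that bears a methyl group and Br8. On the right, O9 is bonded to C1, and Br8 stands alone as bromide with the formal negative charge. So O9-C1 forms and C1-Br8 breaks.

The surroundings of the reacting atoms can also be read off the drawing. C5 is bonded to two ring carbons: one carries the carbonyl group of the side chain, the other a methyl group, and a second methyl group stands on the next ring carbon. Beyond the carbonyl group, a carbon-carbon double bond joins the chain to a second ring with two methoxy groups.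

Several questions are open. How far apart are O9 and C1 at the saddle, and how far apart are C1 and Br8? What angle do these three atoms make? Which partner gives up electrons?

The two reacting bonds show lengths of 2.04 Å for O9-C1 and 2.46 Å for C1-Br8 in the transition structure. Against these lengths stand a C1-Br8 distance of 1.97 Å in the path's first minimum and an O9-C1 distance of 1.45 Å at the end of the path. The calculation places the three atoms with O9-C1-Br8 at 168° in the transition structure.

How far have the bonds changed in this structure? Here GFN2-xTB yielded both the charges and the Wiberg bond orders. The forming and the breaking bond show a bond order of 0.31 for O9-C1 at the saddle point and a bond order of 0.51 for C1-Br8. The link between the oxygen and the ring carries a bond order of 1.31 for C5-O9. As for the electrons, the substrate has given up charge at the saddle point, and the bromoethane has taken up charge at the saddle point.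

The energy is the remaining question. The source of the energies and coordinates is the neural network potential OrbMol v2. Counting starts at the complex of both partners, with gas-phase free energy (Grimme's treatment of low modes, at 298 K and 1 atm), if nothing else is said. The calculation finds for this step a barrier that comes to 18.0 kcal/mol. The barrier belongs to a single starting conformer. The potential mimics ωB97M-V with def2-TZVPD.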